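How high is the barrier of this step, and what does its transition state look like?

Let us go slowly, and begin with what the forecaster could see and what it could not: it could see the drawn structures and the bonds that change, and it could see no number from the calculation. The step, as drawn, is `C=CC[N+:4](=[CH2:8])[O-:7].CCO[C:9](C)=[CH2:5]>>C=CC[N:4]1[CH2:8][C@:9](C)(OCC)[CH2:5][O:7]1`. As drawn, from left to right, this step is a 1,3-dipolar cycloaddition of a nitrone to an alkene. Partner A is `C=CC[N+:4](=[CH2:8])[O-:7]`, which bears N4, O7 and C8, and partner B is `[CH2:5]=[C:9](C)OCC`, which bears C5 and C9.

Read the drawing before anything else. Two bonds form, C8-C9 and O7-C5, and they close a ring of five atoms: N4, C8, C9, C5 and O7. C8-N4 drops to a single bond, and C9-C5 drops to a single bond. C9 bears a methyl group and an ethoxy group, while C5 is the unsubstituted methylene end of the double bond.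

Now follow the forecaster's reasoning from those structures. The forecaster reasoned that the ethoxy group should make C5 the nucleophilic end of partner B and C9 its electron-poor end. The forecaster pictured C8 as the electron-poor end of partner A and O7 as its electron-rich end. The forecaster judged that bonding O7 to C5 and C8 to C9 would be an electronically mismatched pairing. It also expected the new quaternary centre at C9 to weigh on the C8-C9 bond. The forecaster concluded that the barrier should be higher than for a matched pairing. The forecaster expected C8-C9 to be the longer of the two forming bonds at the transition state. It expected O7-C5, at the unsubstituted end, to be further advanced. Both forming bonds were expected to be still long at that point. The forecaster concluded that the transition state should be central.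

Now we can turn to the calculation, and we will leave the height for the end, once the structure is in hand. In the finished ring, the path arrives at C8-C9 measuring 1.54 Å at the product end of the path and O7-C5 measuring 1.42 Å. At the saddle point, the optimised structure has C8-C9 measuring 2.12 Å at the transition state. The forecast of 2.35 Å for C8-C9 is 0.23 Å longer than the calculated value. On the oxygen side of the ring, the calculation has O7-C5 measuring 2.06 Å. The forecast of 2.10 Å for O7-C5 is 0.04 Å longer than the calculated value and counts as a hit.

From lengths we move to bond orders, which tell us how far each change has gone. The bond orders are of Wiberg's kind, in the IAO basis, at B3LYP-D3(BJ)/def2-SVP. The bond order of C8-C9 at the transition state, 0.43, and that of O7-C5, 0.40, are about the same. Inside the two partners, the saddle point shows a bond order of 1.31 for C8-N4 at the transition state, a bond order of 1.41 for C9-C5 and a bond order of 1.20 for N4-O7. Counted as progress, C8-C9 stands at 44% of its change in bond order, and O7-C5 stands at 41% of its change in bond order. The two forming bonds have made 43% of their change in bond order on average. Setting the two forming bonds side by side, the calculation arrives at a synchronicity of 0.96 at the transition state. The path runs in one stage. On the look of the transition state, the blind forecast that the transition state would be central holds: the transition state is central.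

Energies come next, and they need a stated convention. The setting, unless another is named: electronic energy, B3LYP-D3(BJ)/def2-TZVP//B3LYP-D3(BJ)/def2-SVP, the gas phase, with a barrier measured from the complex of the two partners.

Take the orbitals of the two partners before any barrier. Partner A has the HOMO of partner A at -6.1 eV at B3LYP-D3(BJ)/def2-SVP and the LUMO of partner A at -0.7 eV at B3LYP-D3(BJ)/def2-SVP. Partner B has the HOMO of partner B at -6.1 eV at B3LYP-D3(BJ)/def2-SVP and the LUMO of partner B at 0.9 eV at B3LYP-D3(BJ)/def2-SVP. Pairing them across the two molecules, the gap from the HOMO of partner B to the LUMO of partner A at B3LYP-D3(BJ)/def2-SVP, 5.4 eV, is smaller than the gap from the HOMO of partner A to the LUMO of partner B at B3LYP-D3(BJ)/def2-SVP, 7.0 eV.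

What does it cost to bring each partner into its shape at the saddle point? The electronic distortion energy of partner B at B3LYP-D3(BJ)/def2-SVP in the gas phase, 15.5 kcal/mol, is smaller than that of partner A, 19.6 kcal/mol. Against that cost stands an electronic interaction energy of -18.7 kcal/mol between the two distorted partners at the transition state at B3LYP-D3(BJ)/def2-SVP in the gas phase. Over the whole step, the calculation arrives at a reaction energy that comes to -12.6 kcal/mol between the minima at the two ends of the path, in electronic energy at B3LYP-D3(BJ)/def2-TZVP//B3LYP-D3(BJ)/def2-SVP in the gas phase.

That leaves the height you asked about. The barrier in electronic energy above the complex of the two partners in the gas phase, always with the saddle point and the minima on both sides as optimised at B3LYP-D3(BJ)/def2-SVP, comes to 22.5 kcal/mol at B3LYP-D3(BJ)/def2-SVP, 21.6 kcal/mol at B3LYP-D3(BJ)/6-31G(d), 26.6 kcal/mol at ωB97X-D/6-311+G(d,p), 28.2 kcal/mol at ωB97X-D/def2-TZVP and 26.0 kcal/mol at B3LYP-D3(BJ)/def2-TZVP. The blind forecast of 19.5 kcal/mol for the barrier in electronic energy above the complex of the two partners at B3LYP-D3(BJ)/def2-TZVP//B3LYP-D3(BJ)/def2-SVP in the gas phase lies 6.5 kcal/mol under the calculated value. On the same geometries the more reliable ωB97M-V/def2-TZVP gives this step a barrier of 26.1 kcal/mol and a reaction energy of -23.7 kcal/mol.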